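How high is the barrier to turning this amide about its central bond? Before you answer, look at the drawing: `Nc1cc(F)ccc1NC(=O)c1c[cH:5][c:3]([NH:2][C:1]([C:4]2([c:8]3ccccc3)CC2)=[O:6])cn1`. No bond forms or breaks: this is a turn around the bond from carbon to nitrogen of an N-aryl amide. The bond in question is C1-N2. On the carbonyl side, C1 carries O6 and C4, and C4 belongs to a cyclopropane ring that also bears a phenyl ring through C8. On the nitrogen side, N2 carries H2 and C3, and C3 belongs to a pyridine ring. At the far end of that ring sits a second amide, leading to a benzene ring with an amino group and a fluorine. The neural network potential OrbMol v2 supplied both energies and geometries.

What does the drawing leave open? You can put it as a series of questions. Which group lies on the side of the oxygen? The side of O6 is held by C3 at the start and by H2 at the end. How far has the turn gone at each point? At the start the dihedral angle O6-C1-N2-H2 is about 180°, at the transition state 119°, at the end about 0°. At the transition state the torsion O6-C1-N2-C3 comes to -112°; it is about 0° at the start and about -160° at the end. Where do the two groups on nitrogen go during the passage? At the transition state both groups on N2 lean away from O6, one on each face of the carbonyl plane. Does the nitrogen keep its shape? The total of the bond angles around N2 goes from 360° at the start to about 340° in the transition state and to 357° at the end. And what happens to the turning bond itself? C1-N2 is 1.37 Å at the start, 1.45 Å in the transition structure and 1.38 Å at the end. What about the carbon-carbon bond on the other side of C1? C1-C4 reads 1.50 Å at the saddle point, against 1.51 Å at the start and 1.51 Å at the end.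

What do the neighbouring bonds do? C3-N2 turns as well on the way: the twist about C3-N2 (zero when flat) goes from about 5° at the start to about 35° at the transition state and to about 55° at the end. And beyond the carbonyl carbon? The group joined through C1-C4 turns as well: the dihedral angle N2-C1-C4-C8 goes from about 0° at the start to -8° at the saddle and to about 35° at the end. The potential approximates ωB97M-V in def2-TZVPD.

Now take up the opening question again. The scale is gas-phase electronic energy, from the starting form, where nothing else is named. The climb from the start to the saddle point costs you a barrier of 14.5 kcal/mol in electronic energy. The barrier belongs to one starting conformer. The step ends 3.4 kcal/mol above its start in electronic energy. Walking the path in reverse, you meet a return barrier of 11.1 kcal/mol in electronic energy. Add the thermal terms and you obtain 14.7 kcal/mol as the free energy of activation at 298 K (Grimme's treatment of low modes). The free energy of the step at 298 K comes to 3.6 kcal/mol. Only one of the two ways over the top was calculated.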